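The ketene `O=[C:1]=[CH:3]C(F)(F)F` has its central carbon C1 bonded to oxygen and to C3, and C3 bears one hydrogen and the trifluoromethyl group. The aldehyde `CC(C)(C)OC[CH:7]=[O:2]` has its carbonyl carbon C7 bonded to O2, and C7 bears one hydrogen and the tert-butoxymethyl group. Each new bond joins an atom of the ketene to an atom of the aldehyde: C3-C7 forms and C1-O2 forms. In the same step C3-C1 drops to a single bond and C7-O2 drops to a single bond. Each product is a lactone with a four-membered ring, and the trifluoromethyl group and the tert-butoxymethyl group stand on neighbouring ring carbons.

The fork lies in no bond, for the same four bonds change on both paths, and the paths go by the names of their products. The cis lactone path is `O=[C:1]=[CH:3]C(F)(F)F.CC(C)(C)OC[CH:7]=[O:2]>>CC(C)(C)OC[C@@H:7]1[C@H:3](C(F)(F)F)[C:1](=O)[O:2]1`, and the trans lactone path is `O=[C:1]=[CH:3]C(F)(F)F.CC(C)(C)OC[CH:7]=[O:2]>>CC(C)(C)OC[C@@H:7]1[C@@H:3](C(F)(F)F)[C:1](=O)[O:2]1`. The two drawn products differ in the configuration at C3 alone.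

From these structures one would expect the aldehyde to have two ways of lying over the ketene. The forecaster reasoned that the tert-butoxymethyl group would be tucked over the ketene framework on the way to the cis lactone and that it would point outward on the way to the trans lactone. It argued that the inward arrangement should be the more favourable one, because the aldehyde substituent and the ketene carbonyl could interact stabilizingly and the developing partial charges would be better aligned. The forecaster thought that the ether oxygen of that group could sit near C1 as well. It reasoned that repulsion between the trifluoromethyl group and the tert-butoxymethyl group would be present but would not reverse this preference. The forecaster expected that the cis lactone path would have the lower barrier.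

Energies are given in electronic energy at ωB97M-V/def2-TZVP//B3LYP-D3(BJ)/def2-SVP in the gas phase, unless something else is named, and a barrier is counted from the separated molecules. The blind forecast that the cis lactone path would have the lower barrier does not hold: the barrier in electronic energy above the separated molecules at ωB97M-V/def2-TZVP//B3LYP-D3(BJ)/def2-SVP in the gas phase on the trans lactone path, 23.1 kcal/mol, and that on the cis lactone path, 23.2 kcal/mol, are about the same.

The discussion now turns to the two transition states, taking the cis lactone path first. By bond order is meant the Wiberg bond order in the IAO basis, at B3LYP-D3(BJ)/def2-SVP. The optimised structure has lengths of 2.27 Å for C3-C7 and 1.77 Å for C1-O2 at the transition state of the cis lactone path, with a synchronicity of 0.82 at the transition state of the cis lactone path. Turning to the second path, the optimised structure has lengths of 2.35 Å for C3-C7 and 1.61 Å for C1-O2 at the transition state of the trans lactone path, with a synchronicity of 0.76 at the transition state of the trans lactone path.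

With both structures described, the two barriers can be placed side by side: the barrier in electronic energy above the separated molecules at ωB97M-V/def2-TZVP//B3LYP-D3(BJ)/def2-SVP in the gas phase of the cis lactone path and that of the trans lactone path lie 0.1 kcal/mol apart, which counts as about the same. The trans lactone path and the cis lactone path lie too close to name a winner.

The two structures can still be compared, one question at a time. For the carbon-carbon bond, C3-C7 at the transition state of the trans lactone path, 2.35 Å, is longer than that bond at the transition state of the cis lactone path, 2.27 Å. For the carbon-oxygen bond, C1-O2 at the transition state of the cis lactone path, 1.77 Å, is longer than that bond at the transition state of the trans lactone path, 1.61 Å. How far have the forming bonds come in each case? In the calculation, the mean share of their change in bond order that the two forming bonds have made at the transition state of the trans lactone path, 45%, is larger than that at the transition state of the cis lactone path, 36%. As to the place of each saddle point along its path, the transition state of the cis lactone path is early, and the transition state of the trans lactone path is central.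

The two lactones themselves remain to be compared. On the product side, the reaction energy in electronic energy between the separate, relaxed molecules of the two sides at ωB97M-V/def2-TZVP//B3LYP-D3(BJ)/def2-SVP in the gas phase on the cis lactone path, -33.1 kcal/mol, is higher than that on the trans lactone path, -36.1 kcal/mol. A second pair of barriers completes the account: the barrier in electronic energy above the separated molecules at B3LYP-D3(BJ)/def2-SVP in the gas phase on the trans lactone path, 19.0 kcal/mol, and that on the cis lactone path, 18.4 kcal/mol, are about the same.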